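Notes for later, this step only. Start at the reactant end, where no bond has started to change, and write the whole thing down: `C1COC([C:9]#[N+:4][S-:5])O1.[CH2:3]=[O:7]>>C1COC([C:9]2=[N:4][S:5][O:7][CH2:3]2)O1`. The step drawn here, read from left to right, is a 1,3-dipolar cycloaddition of a nitrile sulfide to a carbonyl group. This way round is one of two ways in which these two partners could add; calculation alone does not settle which way such partners take in an experiment.

What stands on the left? The nitrile sulfide `C1COC([C:9]#[N+:4][S-:5])O1` has a chain of three atoms, C9, N4 and S5, hung on a five-membered ring that holds two oxygens and three carbons. C9 is attached to the ring carbon that sits between the two oxygens. C9 and N4 are joined by a triple bond as drawn, N4 bears the formal positive charge and S5 the formal negative one. The carbonyl partner `[CH2:3]=[O:7]` has C3 and O7 as its heavy atoms, joined by a double bond.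

Now the right side. C9-C3 is a new bond and S5-O7 is a new bond, so two bonds form, and the four atoms at the reacting ends join up with N4 into a ring. Going round that ring: C9, C3, O7, S5, N4, and back to C9. C3-O7 drops to a single bond. C9-N4 is drawn triple on the left and double on the right. The drawn product has two five-membered rings, joined by a single carbon-carbon bond.

One line on conventions: the setting, unless another is named: electronic energy, B3LYP-D3(BJ)/def2-SVP, the gas phase, with a barrier measured from the complex of the two partners. For the bonds, charges are IAO charges and bond orders are Wiberg bond orders in the IAO basis.

Where does the transition state lie? The transition state comes at 45% of the stretch of the path in which the bonds change.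

How high is that point? The calculation gives an 11.4 kcal/mol barrier above the complex of the two partners, in electronic energy at B3LYP-D3(BJ)/def2-SVP in the gas phase. Beside it stands a 13.9 kcal/mol barrier above the complex of the two partners, in electronic energy at ωB97M-V/def2-TZVP//B3LYP-D3(BJ)/def2-SVP in the gas phase.

How far have the two forming bonds come at that point? At the transition state the two forming bonds stand, on average, at 37% of their change in bond order; under 40% counts as early and over 60% as late, so it is early; the per cent of the stretch measures something else, the place on the way.

What do C9-C3 and S5-O7 show on the far side of the saddle point? 51% of the way along the stretch of the path in which the bonds change, the electronic energy at B3LYP-D3(BJ)/def2-SVP in the gas phase lies 11.0 kcal/mol above the complex of the two partners; C9-C3 measures 1.87 Å (bond order 0.54), S5-O7 measures 2.50 Å (0.32).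

And what do C9-C3 and S5-O7 show close to the limit of the stretch in which they change? 97% of the way along that stretch, the energy lies at -12.7 kcal/mol; C9-C3 measures 1.53 Å (bond order 0.97), S5-O7 measures 1.94 Å (0.76).

At 97% of that stretch the path is not yet at its end: the energy there lies 6.8 kcal/mol above the minimum at the product end of the path. The step as a whole comes out with a reaction energy of -19.5 kcal/mol between the minima at the two ends of the path, in electronic energy at B3LYP-D3(BJ)/def2-SVP in the gas phase. On the same geometries the more reliable ωB97M-V/def2-TZVP gives this step a reaction energy of -32.6 kcal/mol.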